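What did the forecaster have? The structures, the bonds that change, the level, the medium and the question. What it lacked was every number of the calculation. I start where it started, with the drawing, and I fix that picture before any number.

The step as drawn is `CC(=O)N(C)[c:9]1[c:5]([O:2][CH2:11][CH:7]=[CH2:4])cc[cH:10][cH:1]1>>CC(=O)N(C)[C@:9]1([CH2:4][CH:7]=[CH2:11])[C:5](=[O:2])C=C[CH:10]=[CH:1]1`.

As drawn, from left to right, this step is a Claisen-type [3,3]-sigmatropic rearrangement of an allyl vinyl or allyl aryl ether, sulfide or amine.

I read the left side. C5 is a ring carbon and bears O2. O2 carries the allyl chain, which runs through C11 and C7 to C4. The chain's double bond joins C7 and C4. C9 is the ring neighbour of C5, and it bears an amide nitrogen. Now the right side. The ring of six carbons has a ketone at C5. C9 has four neighbours, and C4 is one of them.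

I go through the changes one by one. C9-C4 forms. O2-C11 breaks. C5-O2 rises to a double bond. C11-C7 rises to a double bond. C7-C4 drops to a single bond. At the transition state six atoms form a ring: O2, C5, C9, C4, C7 and C11. They lie roughly as in the boat form of cyclohexane, not as in its chair form.

That much anyone can read. Now the forecaster's reasoning. The forecaster reasoned that the benzene ring would give up its aromatic character. It expected an uphill step for that reason. The forecaster reasoned that the new carbon-carbon bond would have to reach a fully substituted carbon at C9. It argued that the amide group would be forced out of the ring plane. The forecaster judged that the boat arrangement would add a further penalty through eclipsing. The forecaster concluded that all three would push the barrier up. The forecaster expected O2-C11 to be well stretched at the saddle point. It expected C9-C4 to be fairly short already. The forecaster concluded that product-like character would make the transition state late.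

I keep those guesses in mind and turn to the calculation. How high is the climb? Unless something else is named, barriers are counted from the reactant at its lowest located minimum and given in electronic energy, in the gas phase, at ωB97M-V/def2-TZVP//B3LYP-D3(BJ)/def2-SVP. Keeping the structures of the saddle point and of the minima on both sides as B3LYP-D3(BJ)/def2-SVP gave them, the barrier in electronic energy above the reactant at its lowest located minimum in the gas phase is 38.1 kcal/mol at B3LYP-D3(BJ)/def2-SVP, 46.2 kcal/mol at M06-2X/def2-TZVP, 41.8 kcal/mol at PBE0-D3(BJ)/def2-TZVP, 46.3 kcal/mol at ωB97X-D/def2-TZVP and 46.0 kcal/mol at ωB97M-V/def2-TZVP. The blind forecast of 38.0 kcal/mol for the barrier in electronic energy above the reactant at its lowest located minimum at ωB97M-V/def2-TZVP//B3LYP-D3(BJ)/def2-SVP in the gas phase proved 8.0 kcal/mol too low.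

I commit to that height and look at the far end. The step as a whole carries a reaction energy of 14.3 kcal/mol at ωB97M-V/def2-TZVP//B3LYP-D3(BJ)/def2-SVP in the gas phase, in electronic energy, between the reactant and the product, each at its lowest located minimum.

Next, the medium. Going from the gas phase to the SMD (solvation model based on density) continuum model of acetonitrile at B3LYP-D3(BJ)/def2-SVP, in electronic energy, moves the barrier, counted from the reactant at its lowest located minimum, by 0.3 kcal/mol: the two values count as about the same.

Now the saddle point itself. It has a single imaginary frequency of 216i cm-1. C9-C4 makes up 61% of the stretching of the two forming and breaking bonds in the imaginary mode. O2-C11 makes up 39% of the stretching of the two forming and breaking bonds in the imaginary mode.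

I take the breaking bond. It starts from O2-C11 at 1.44 Å at the reactant end of the path. It reaches O2-C11 at 2.49 Å at the transition state. The forecast of 2.00 Å for O2-C11 proved 0.49 Å too short.

I take the forming bond. It ends at C9-C4 at 1.59 Å at the product end of the path. On its way there it passes C9-C4 at 2.35 Å at the transition state. The forecast of 2.15 Å for C9-C4 proved 0.20 Å too short.

Lengths are one measure, and I want a second. By bond order is meant the Wiberg bond order in the IAO basis, by charge the IAO charge, at B3LYP-D3(BJ)/def2-SVP. The bond being made has a C9-C4 bond order of 0.30 at the transition state. The bond being broken has an O2-C11 bond order of 0.14. The rest of the allyl side and the oxygen show a C5-O2 bond order of 1.53, a C11-C7 bond order of 1.63 and a C7-C4 bond order of 1.36.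

I check the atoms at the breaking bond. O2 carries -0.37 e on O2 at the reactant end of the path, then -0.49 e on O2 at the transition state. C11 carries -0.04 e on C11 at the reactant end of the path, then -0.19 e on C11 at the transition state.

What does the path look like as a whole? Along the path the bonds change in one stage. Concerning the sequence, along the path C9-C4 lags behind O2-C11.

One question remains: where on the path does the saddle point stand? C9-C4 has covered 33% of the way to its product bond order at the transition state. O2-C11 has covered 85% of the way to its product bond order. On average the two forming and breaking bonds stand at 59% of their change in bond order. The blind forecast that the transition state would be late does not hold: the saddle point is central.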